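The forecaster saw the two drawn structures, the list of bonds that change and the method to be used, and nothing that came out of the calculation. The starting material is `C[C:8](=O)[NH:9]C[C:5](N)=[O:2]`, an open chain with an acetyl group on N9 and a primary amide at the other end, one methylene group between them. The product is `C[C:8](=O)[O:2][C@:5]1(N)C[NH:9]1`, a three-membered ring made of N9, the methylene carbon and C5. In it C5 carries both the amino group and an acetoxy group. To get from one to the other, N9-C8 breaks, C8-O2 forms and N9-C5 forms, all in the same step. The labelled reaction is `C[C:8](=O)[NH:9]C[C:5](N)=[O:2]>>C[C:8](=O)[O:2][C@:5]1(N)C[NH:9]1`. The four reacting atoms N9, C8, O2 and C5 make up a ring of four atoms at the saddle point.

The forecaster reasoned that a four-centre arrangement of this kind should give poor orbital alignment for the acetyl carbon passing from nitrogen to oxygen. It thought that nothing in the molecule would help the shift along. The forecaster argued that the primary amide would give up its carbonyl conjugation as C5 goes tetrahedral, and that the small ring with two heteroatoms on one carbon should be much poorer in energy than the open diamide. From a product so costly the forecaster concluded that the transition state should look like the product, which would mean a late position. On the same grounds it expected a very high barrier, beyond thermal reach. For the geometry, the forecaster pictured the departing carbon-nitrogen bond as stretched to about the length of one partly broken. It reasoned that the new carbon-oxygen bond should already be fairly short, since the acetyl carbon would have largely moved over to oxygen.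

Now to the computed path. The bond that has to go is the amide bond of the acetyl group. It starts with an N9-C8 distance of 1.36 Å at the reactant end of the path, and the optimised saddle point shows an N9-C8 distance of 2.20 Å at the transition state. On this length, the forecast of 1.95 Å for N9-C8 is 0.25 Å shorter than the calculated value.

The partner that takes up the acetyl carbon is O2. The saddle point has a C8-O2 distance of 1.51 Å, to be set beside a C8-O2 distance of 1.35 Å at the product end of the path. The blind forecast of 1.85 Å for C8-O2 at the transition state is 0.34 Å longer than the calculated value.

The third bond closes the small ring. Here the structure shows an N9-C5 distance of 2.03 Å, against an N9-C5 distance of 1.45 Å at the product end of the path.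

Lengths tell only part of how far each bond has come, and bond orders tell the rest. A word on terms: by bond order is meant the Wiberg bond order in the IAO basis, by charge the IAO charge, at B3LYP-D3(BJ)/def2-SVP. On that measure N9-C8 has covered 81% of the way to its product bond order at the transition state, while C8-O2 has covered 69% of the way to its product bond order. For the ring closure, N9-C5 has covered 42% of the way to its product bond order. Over the whole set, the three forming and breaking bonds have made 64% of their change in bond order on average. As to where the saddle point lies along the way, the blind forecast that the transition state would be late holds: this is a late transition state.

The charges show what happens on nitrogen as the acetyl group leaves. The calculation has N9 with a charge of -0.32 e at the reactant end of the path and N9 with a charge of -0.60 e at the transition state. The acetyl carbon goes from C8 with a charge of 0.43 e at the reactant end of the path to C8 with a charge of 0.53 e at the transition state.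

What remains is the cost in energy. For all that comes next, energies are given in electronic energy at ωB97M-V/def2-TZVP//B3LYP-D3(BJ)/def2-SVP in the gas phase, unless something else is named, and a barrier is counted from the minimum at the reactant end of the path. The product end gives a reaction energy of 48.0 kcal/mol in electronic energy between the minima at the two ends of the path at ωB97M-V/def2-TZVP//B3LYP-D3(BJ)/def2-SVP in the gas phase. The climb to the saddle point comes out as a barrier of 79.1 kcal/mol in electronic energy above the minimum at the reactant end of the path at ωB97M-V/def2-TZVP//B3LYP-D3(BJ)/def2-SVP in the gas phase. For this height, the blind forecast of 58.0 kcal/mol for the barrier in electronic energy above the minimum at the reactant end of the path at ωB97M-V/def2-TZVP//B3LYP-D3(BJ)/def2-SVP in the gas phase lies 21.1 kcal/mol under the calculated value.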